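The question is which bonds change in the step `CC(=O)O[C@@H:5](C)[C:6](=O)[CH:7]=[N+:9]=[N-:8]>>CC(=O)O[C@@H:5](C)[CH:7]=[C:6]=O.[N:9]#[N:8]` and how high its barrier is.

The answer starts from the structure `CC(=O)O[C@@H:5](C)[C:6](=O)[CH:7]=[N+:9]=[N-:8]`. C5 is a stereocentre that carries an acetoxy group through its ester oxygen, a methyl group and one hydrogen. Its fourth bond runs to C6, a ketone carbon with its double-bonded oxygen. C6 is in turn bonded to C7, which bears one hydrogen and the diazo group. In that group N9 stands on C7 with a formal positive charge, and N8 is the terminal atom with a formal negative charge.

The products show what has to happen. In `CC(=O)O[C@@H:5](C)[CH:7]=[C:6]=O` C5 is bonded to C7, and C6 is the ketene carbon that bears the oxygen. The other product is `[N:9]#[N:8]`, made up of N9 and N8. Two bonds must therefore break, C5-C6 and C7-N9, and one must form, C5-C7. C6-C7 rises to a double bond, and N9-N8 rises to a triple bond.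

The bookkeeping balances at each carbon. C7 gives up N9 and takes up C5, keeping its hydrogen. C6 gives up C5 and gains a second bond to C7, keeping its oxygen. C5 changes only its partner in the carbon skeleton. This is the bond change of a Wolff rearrangement: the diazo nitrogens leave as dinitrogen, and the carbon group on the ketone carbon shifts to the neighbouring carbon, all in the same step.

Energies are electronic, at B3LYP-D3(BJ)/def2-SVP; the barrier is counted from the minimum at the reactant end of the path; each number in a solvent rests on single points at the gas-phase geometries and is set against the gas phase; 0.5 kcal/mol or less counts as about the same. The calculation gives this step a barrier of 49.1 kcal/mol in the gas phase. Acetonitrile raises the barrier by 0.2 kcal/mol in the conductor-like model and raises it by 0.7 kcal/mol in SMD: the first counts as about the same as in the gas phase. The acetoxy group stands on C5 in both `CC(=O)O[C@@H:5](C)[C:6](=O)[CH:7]=[N+:9]=[N-:8]` and `CC(=O)O[C@@H:5](C)[CH:7]=[C:6]=O`. Toluene raises the barrier by 0.1 kcal/mol in the conductor-like model and raises it by 1.0 kcal/mol in SMD: the first counts as about the same as in the gas phase. Between the two solvents in the conductor-like model the barrier differs by 0.1 kcal/mol, which counts as about the same. By charge is meant the IAO charge. The labelled atoms are, as drawn, C5, the carbon bearing the acetoxy group; C6, the ketone carbon; C7, the diazo carbon; and N9 and N8, the two nitrogens of the diazo group; at them C5-C7 forms, C5-C6 and C7-N9 break, C6-C7 rises to a double bond and N9-N8 rises to a triple bond. At the transition state the labelled atoms bear 0.33 e less charge, signs aside, than at the reactant end of the path. Of every 100 steps computed alike whose labelled atoms bear over 0.10 e less charge, signs aside, at the transition state, acetonitrile in the conductor-like model lowers the barrier in 31, leaves it about the same in 36 and raises it in 33: this step is one of the 36 with about the same barrier; in SMD acetonitrile raises this step's barrier. On the same geometries the more reliable ωB97M-V/def2-TZVP gives this step a gas-phase barrier of 40.0 kcal/mol.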